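`CCOc1cccc[n:8]1.COC[CH2:5][Br:1]`

The question: how high is the barrier of this step, and how does that number depend on the way it is counted?

As drawn, N8 is the ring nitrogen of a pyridine, and the ring carbon next to it carries an ethoxy group. C5 is a methylene group that bears Br1 and is joined to a second methylene group, which carries a methoxy group. The reaction as drawn is `CCOc1cccc[n:8]1.COC[CH2:5][Br:1]>>CCOc1cccc[n+:8]1[CH2:5]COC.[Br-:1]`. N8-C5 forms and C5-Br1 breaks, which leaves a positive charge on the ring nitrogen and a bromide anion. The step drawn here, read from left to right, is a Menshutkin-type alkylation of an azine at nitrogen by an alkyl halide.

The forecaster reasoned that the ethoxy oxygen should push electron density into the ring and make N8 a somewhat better nucleophile, but was probably mistaken about N8, since the inductive pull of a neighbouring alkoxy group usually makes a pyridine nitrogen a poorer one. In the forecaster's view, the ethoxy group beside N8 should partly cancel the supposed gain by getting in the way of the incoming alkyl group. The forecaster judged that C5 should stay open to attack as a primary carbon with a good leaving group. The barrier was expected to be the usual one for a pyridine and a primary bromide in a polar medium, pushed up slightly by the ethoxy group. The forecaster expected the step to release energy, since the continuum should stabilise the new ion pair. The ethoxy group next to the new chain should take some of that back.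

What follows is electronic energy at ωB97M-V/def2-TZVP on geometries from B3LYP-D3(BJ)/ma-def2-SVP (with p functions on hydrogen) in a conductor-like polarizable continuum model of acetonitrile wherever nothing else is named, with each barrier counted from the separated molecules; the geometries were optimised in that medium too. The calculation gives a barrier of 18.9 kcal/mol in electronic energy above the separated molecules at ωB97M-V/def2-TZVP//B3LYP-D3(BJ)/ma-def2-SVP (with p functions on hydrogen) in a conductor-like polarizable continuum model of acetonitrile. The blind forecast of 22.5 kcal/mol for the barrier in electronic energy above the separated molecules at ωB97M-V/def2-TZVP//B3LYP-D3(BJ)/ma-def2-SVP (with p functions on hydrogen) in a conductor-like polarizable continuum model of acetonitrile came out 3.6 kcal/mol too high.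

The next matter is the starting point of the count. The two partners also form a complex at the reactant end of the path, and that minimum is a second zero. Counted from it, the step has a barrier of 20.1 kcal/mol in electronic energy above the complex of the two partners at ωB97M-V/def2-TZVP//B3LYP-D3(BJ)/ma-def2-SVP (with p functions on hydrogen) in a conductor-like polarizable continuum model of acetonitrile. The two zeros can also be compared with the method that produced the geometries. Counted from the complex of the two partners the barrier in electronic energy at B3LYP-D3(BJ)/ma-def2-SVP (with p functions on hydrogen) in a conductor-like polarizable continuum model of acetonitrile is 2.2 kcal/mol higher than counted from the separated molecules. One caution: in a basis of this size each partner borrows the other's basis functions once the two are close, which lowers the complex and the transition state by a few kcal/mol against the separated molecules (basis-set superposition).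

Now the level of theory, with the structures kept as they are. Side by side, the barrier in electronic energy above the separated molecules in a conductor-like polarizable continuum model of acetonitrile, always with the saddle point and the minima on both sides as optimised at B3LYP-D3(BJ)/ma-def2-SVP (with p functions on hydrogen), comes to 13.6 kcal/mol at B3LYP-D3(BJ)/ma-def2-SVP (with p functions on hydrogen), 19.9 kcal/mol at M06-2X/def2-TZVP, 19.3 kcal/mol at ωB97X-D/def2-TZVP and 18.9 kcal/mol at ωB97M-V/def2-TZVP.

The last setting to vary is the continuum around the molecules. Going from the gas phase to a conductor-like polarizable continuum model of acetonitrile at B3LYP-D3(BJ)/ma-def2-SVP (with p functions on hydrogen), both on the geometries optimised in a conductor-like polarizable continuum model of acetonitrile, in electronic energy, lowers the barrier, counted from the separated molecules, by 6.3 kcal/mol. The other two continua come next: going from the gas phase to a conductor-like polarizable continuum model of dichloromethane at B3LYP-D3(BJ)/ma-def2-SVP (with p functions on hydrogen), both on the geometries optimised in a conductor-like polarizable continuum model of acetonitrile, in electronic energy, lowers the barrier, counted from the separated molecules, by 5.6 kcal/mol, and going from the gas phase to a conductor-like polarizable continuum model of water at B3LYP-D3(BJ)/ma-def2-SVP (with p functions on hydrogen), both on the geometries optimised in a conductor-like polarizable continuum model of acetonitrile, in electronic energy, lowers the barrier, counted from the separated molecules, by 6.4 kcal/mol.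

What remains is where the step leads. The step has a reaction energy of -16.4 kcal/mol in electronic energy between the separate, relaxed molecules of the two sides at ωB97M-V/def2-TZVP//B3LYP-D3(BJ)/ma-def2-SVP (with p functions on hydrogen) in a conductor-like polarizable continuum model of acetonitrile. The blind forecast of -6.0 kcal/mol for the reaction energy in electronic energy between the separate, relaxed molecules of the two sides at ωB97M-V/def2-TZVP//B3LYP-D3(BJ)/ma-def2-SVP (with p functions on hydrogen) in a conductor-like polarizable continuum model of acetonitrile came out 10.4 kcal/mol too high. The path shows a reaction energy of -19.4 kcal/mol in electronic energy between the minima at the two ends of the path at ωB97M-V/def2-TZVP//B3LYP-D3(BJ)/ma-def2-SVP (with p functions on hydrogen) in a conductor-like polarizable continuum model of acetonitrile. It also shows a reaction energy of -22.8 kcal/mol in electronic energy between the minima at the two ends of the path at B3LYP-D3(BJ)/ma-def2-SVP (with p functions on hydrogen) in a conductor-like polarizable continuum model of acetonitrile.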